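One bond has to break in `CCC[C@:3]1(C)[CH:5]=[CH:7][C:9]1=O>>CCC/[C:3](C)=[CH:5]/[CH:7]=[C:9]=O`: C9-C3. As drawn, no two atoms that stood apart become bonded. The four-membered ring of the reactant opens at that one bond and leaves an open chain. Along this chain, C5-C3 rises to a double bond, C7-C5 drops to a single bond, and C9-C7 rises to a double bond. C3 keeps its methyl and propyl groups, and C9 keeps its oxygen.

As drawn, from left to right, this step is an electrocyclic ring opening of a cyclobutenone to a vinylketene.

How high is the barrier to this opening? The saddle point and the minima on both sides were optimised at B3LYP-D3(BJ)/def2-SVP in gas phase. Energies are given in electronic energy at B3LYP-D3(BJ)/def2-SVP in the gas phase and a barrier is counted from the reactant at its lowest located minimum, unless something else is named. For the opening of the ring, the calculation finds a barrier that comes to 27.8 kcal/mol above the reactant at its lowest located minimum, in electronic energy at B3LYP-D3(BJ)/def2-SVP in the gas phase.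

What do other levels give on those same structures? Each of them is a single point on the geometries already optimised. The first single point brings a barrier that comes to 31.0 kcal/mol above the reactant at its lowest located minimum, in electronic energy at M06-2X/6-311+G(d,p)//B3LYP-D3(BJ)/def2-SVP in the gas phase. The second keeps the basis set of the first, takes another functional and yields a barrier that comes to 32.5 kcal/mol above the reactant at its lowest located minimum, in electronic energy at ωB97X-D/6-311+G(d,p)//B3LYP-D3(BJ)/def2-SVP in the gas phase. The third keeps the functional of the second, takes another basis set and gives a barrier that comes to 33.3 kcal/mol above the reactant at its lowest located minimum, in electronic energy at ωB97X-D/def2-SVP//B3LYP-D3(BJ)/def2-SVP in the gas phase.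

What does the reaction energy come to, with the product set against the reactant? The optimisation level itself gives a reaction energy of -6.8 kcal/mol between the reactant and the product, each at its lowest located minimum, in electronic energy at B3LYP-D3(BJ)/def2-SVP in the gas phase. In the same sequence of single points, the first brings a reaction energy of -4.8 kcal/mol between the reactant and the product, each at its lowest located minimum, in electronic energy at M06-2X/6-311+G(d,p)//B3LYP-D3(BJ)/def2-SVP in the gas phase. The second yields a reaction energy of -2.7 kcal/mol between the reactant and the product, each at its lowest located minimum, in electronic energy at ωB97X-D/6-311+G(d,p)//B3LYP-D3(BJ)/def2-SVP in the gas phase. The third gives a reaction energy of -1.6 kcal/mol between the reactant and the product, each at its lowest located minimum, in electronic energy at ωB97X-D/def2-SVP//B3LYP-D3(BJ)/def2-SVP in the gas phase.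

How far does each single-point barrier lie from the barrier at the level of the geometries? From B3LYP-D3(BJ)/def2-SVP to M06-2X/6-311+G(d,p)//B3LYP-D3(BJ)/def2-SVP the barrier, counted from the reactant at its lowest located minimum, rises by 3.2 kcal/mol; both barriers are in electronic energy in the gas phase. Next, from B3LYP-D3(BJ)/def2-SVP to ωB97X-D/6-311+G(d,p)//B3LYP-D3(BJ)/def2-SVP the barrier, counted from the reactant at its lowest located minimum, rises by 4.7 kcal/mol; both barriers are in electronic energy in the gas phase. Finally, from B3LYP-D3(BJ)/def2-SVP to ωB97X-D/def2-SVP//B3LYP-D3(BJ)/def2-SVP the barrier, counted from the reactant at its lowest located minimum, rises by 5.5 kcal/mol; both barriers are in electronic energy in the gas phase.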